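Notes to self on the fragmentation of `CCC(=O)OC`. What the forecaster could see: the drawn structures on both sides, the list of bonds that change, and the question asked. What it could not see: any number of the calculation, be it a length, a bond order, a charge or an energy.

The labelled reaction is `CO[C:1](=[O:8])[CH2:3][CH3:4]>>C[O+]=[C-:1][OH:8].[CH2:4]=[CH2:3]`. Reading it off the drawing: C1 is the ester carbon, O8 is the oxygen double-bonded to it, C3 is the methylene carbon next to C1, and C4 is the methyl carbon that carries H4. On the product side the former H4 sits on O8, C3 and C4 make up `[CH2:4]=[CH2:3]`, and C1 stays with its two oxygen neighbours in `C[O+]=[C-:1][OH:8]`, drawn with a formal minus on C1 and a formal plus on the methoxy oxygen. So O8-H4 forms, C3-C1 breaks and C4-H4 breaks. The reacting atoms at the saddle point make a ring of five atoms: C1, O8, H4, C4, C3.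

Now the forecast, retold briefly. The forecaster reasoned that H4 comes off a methyl carbon with nothing nearby to stabilise what would develop at C4 or at the hydrogen, so it expected the hydrogen shift to be demanding. The forecaster argued that the carbon left at C1 would be a divalent carbon, and it thought that the two oxygen lone pairs would only partly pay for turning an ester carbonyl into such a species. The forecaster concluded that the transition state should look like the product side. It therefore expected C3-C1 to be stretched beyond an ordinary single bond, and it expected H4 to stand away from C4 and close to O8. For the height, the forecaster thought that the barrier should exceed that of ordinary ester eliminations giving stable carbonyl products.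

The energies at B97-D3/def2-mSVP are enthalpies in the gas phase, each side as the set optimised it, the molecules of a side together as one complex: the energies and the saddle point come from the data set of Grambow, Pattanaik and Green, which checked that the motion of the imaginary mode fits the bonds that change and reports no path followed down from the saddle point. Ours, at B3LYP-D3(BJ)/def2-SVP on the set's geometries, are the bond orders (Wiberg, IAO basis), the IAO charges and any energy named at that level.

Geometry next, beginning with the carbon-carbon bond that breaks. The optimised reactant has a C3-C1 distance of 1.52 Å in the reactant, and the saddle point has a C3-C1 distance of 2.34 Å at the transition state. On this length: the forecast of 2.15 Å for C3-C1 was 0.19 Å too short. Its Wiberg value there is a bond order of 0.28 for C3-C1.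

Then the hydrogen. The computed structures show a C4-H4 distance of 1.10 Å in the reactant and a C4-H4 distance of 1.59 Å at the transition state. The forecast of 1.42 Å for C4-H4 was 0.17 Å too short. On the oxygen side the calculation finds an O8-H4 distance of 1.12 Å, to be set beside an O8-H4 distance of 0.99 Å in the products' complex. For the two bonds to H4, worth remembering: C4-H4 and O8-H4 are about equally far along at the transition state. For the two breaking bonds: the bond order of C3-C1 at the transition state, 0.28, and that of C4-H4, 0.24, are about the same.

Two of the bonds that only change their order also get a line in these notes; the other, from C1 to the methoxy oxygen, goes from single to double in the drawing. At the saddle point there is a bond order of 1.44 for C1-O8 at the transition state and a bond order of 1.59 for C4-C3.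

Charges, always as reactant and saddle point side by side. C1 carries a charge of 0.51 e on C1 in the reactant and a charge of 0.18 e on C1 at the transition state. H4 carries a charge of 0.14 e on H4 in the reactant and a charge of 0.32 e on H4 at the transition state. C4 carries a charge of -0.38 e on C4 in the reactant and a charge of -0.45 e on C4 at the transition state.

How far has each bond come? In shares of the change in bond order: O8-H4 has made 74% of its change in bond order, C3-C1 has made 71% of its change in bond order, and C4-H4 has made 77% of its change in bond order. As one figure to keep: on average the three forming and breaking bonds stand at 74% of their change in bond order. Where that places the saddle point: the blind forecast that the transition state would be late holds: the saddle point is late.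

Energies close these notes. The step comes with a reaction energy of 72.7 kcal/mol. For the way back there is a 4.6 kcal/mol reverse barrier above the products' complex. In the forward direction the data set has a barrier above the reactant that comes to 77.3 kcal/mol. Against that number, the blind forecast of 76.0 kcal/mol for the barrier was 1.3 kcal/mol too low, which counts as a hit.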